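`CC(C)[C:5]#[N+:2][O-:1].CO[C:9]#[CH:7]`

What changes in this ring closure when the methoxy group on the alkyne is replaced by a methoxymethyl group?

Let us begin with that single change: a methylene carbon slips in between C9 and the oxygen of the group. The methoxy member is drawn as `CC(C)[C:5]#[N+:2][O-:1].CO[C:9]#[CH:7]>>CO[c:9]1[c:5](C(C)C)[n:2][o:1][cH:7]1`, and the methoxymethyl member as `CC(C)[C:5]#[N+:2][O-:1].COC[C:9]#[CH:7]>>COC[c:9]1[c:5](C(C)C)[n:2][o:1][cH:7]1`. Everything else in the two reactions is the same. In `CC(C)[C:5]#[N+:2][O-:1]`, shared by both reactions, C5 carries the isopropyl group and is triply bonded to N2, and N2 carries O1 with its negative formal charge. The alkyne has two ends: C7 carries hydrogen, and C9 carries the varied group. The two new bonds are C5-C9 and O1-C7. The product holds a ring of five atoms.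

The varied group sits on an atom that gains a bond, and C7, at the other end of the alkyne, gains one too. In the methoxy member an oxygen is bonded to C9 itself; in the methoxymethyl member that oxygen is one carbon away from C9. That leaves three questions. How high is each barrier? How long is C5-C9, the bond at the substituted carbon, in each transition state? And how long is O1-C7, the bond at the far end of the alkyne?

Take the barrier to begin with. For the energies here, barriers are counted from the separated molecules; unless something else is named they are given in electronic energy, in the gas phase, at ωB97M-V/def2-TZVP//B3LYP-D3(BJ)/def2-SVP. In the calculation, from the methoxymethyl member to the methoxy member the barrier in electronic energy above the separated molecules at ωB97M-V/def2-TZVP//B3LYP-D3(BJ)/def2-SVP in the gas phase goes up by 1.6 kcal/mol, from 13.0 kcal/mol to 14.6 kcal/mol.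

Now to the transition states, each with a ring of five reacting atoms. At C9, where the change was made, C5-C9 at the transition state of the methoxymethyl member, 2.25 Å, is longer than that bond at the transition state of the methoxy member, 2.18 Å. Then move along the alkyne to C7. There, O1-C7 at the transition state of the methoxymethyl member, 2.26 Å, is shorter than that bond at the transition state of the methoxy member, 2.40 Å.

Lengths are one measure; the other is how far each bond has changed. Here, by bond order is meant the Wiberg bond order in the IAO basis, at B3LYP-D3(BJ)/def2-SVP. On the position along the path, the transition state is early in both members. Looking inside one structure, at the transition state of the methoxymethyl member, C5-C9 and O1-C7 are about equally far along. Setting the two members side by side, the two members are about the same in the share of its change in bond order that C5-C9 has made and the share of its change in bond order that O1-C7 has made, all at the transition state.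

Last comes the end of the step, the finished ring. Across the two products, the reaction energy in electronic energy between the separate, relaxed molecules of the two sides at ωB97M-V/def2-TZVP//B3LYP-D3(BJ)/def2-SVP in the gas phase for the methoxy member, -87.4 kcal/mol, is lower than that for the methoxymethyl member, -84.4 kcal/mol.

Does the barrier go along with the O1-C7 distance at the transition state?

In this pair the lower barrier in electronic energy above the separated molecules at ωB97M-V/def2-TZVP//B3LYP-D3(BJ)/def2-SVP in the gas phase goes with the shorter O1-C7 distance at the transition state.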